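The bonds to be made and broken are read from `C[C:3]1=[C:1](C(F)(F)F)[C@H:4]2[CH:5]=[CH:7][C@@H:11]1[C:8](=O)[O:6]2>>O=[C:8]=[O:6].C[c:3]1[cH:11][cH:7][cH:5][cH:4][c:1]1C(F)(F)F`: C11-C8 and C4-O6 break, and no new bond joins two atoms that were apart. The step drawn here, read from left to right, is a retro-Diels-Alder loss of carbon dioxide from the bicyclic adduct of a 2-pyrone and an alkyne. The reactant `C[C:3]1=[C:1](C(F)(F)F)[C@H:4]2[CH:5]=[CH:7][C@@H:11]1[C:8](=O)[O:6]2` is a bicycle with C4 and C11 as its bridgehead carbons, each bearing one hydrogen. Three bridges of two atoms link these carbons, and any two of the bridges close a six-membered ring with them. One bridge is C3-C1, drawn double, with a methyl group on C3 and a trifluoromethyl group on C1; C1 is bonded to C4 and C3 to C11. A second bridge is C7-C5, also drawn double, with one hydrogen on each atom; C5 is bonded to C4 and C7 to C11. The third is the lactone bridge: O6 on C4 and C8 on C11, with C8 carrying a carbonyl oxygen. O6-C8 rises to a double bond, and C8 departs with its two oxygens as `O=C=O`. The carbons C1, C3, C11, C7, C5 and C4 make up the new benzene ring of `C[c:3]1[cH:11][cH:7][cH:5][cH:4][c:1]1C(F)(F)F`, in which C4 and C11 each bear one hydrogen and two ring neighbours. Measured from the reactant at its lowest located minimum, the two barriers share one level, B3LYP-D3(BJ)/def2-SVP in the gas phase, which also gave geometries and harmonic frequencies; in this class one molecule passes through the saddle point. The zero-point energy is the vibrational energy left at absolute zero; the saddle point's share less the starting point's is added to the electronic barrier. For this step the calculation gives 15.0 kcal/mol in electronic energy and 13.1 kcal/mol with zero-point energy: its correction is -1.9 kcal/mol. 356 steps counted for the class: a median correction of -1.7 kcal/mol, four in five between -1.9 kcal/mol and -1.5 kcal/mol; this step's correction lies at the lower end of that range. For a further step of the class: its electronic barrier less 1.7 kcal/mol, margin 0.2 kcal/mol: enough in at least four of five counted steps. The rule's answer for this step is 13.3 kcal/mol, the calculated barrier 13.1 kcal/mol; they part by 0.2 kcal/mol: inside the margin.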